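How high is the barrier for the step `O=[C:4]1[CH2:9][C@:2](c2ccccc2)(c2ccoc2)[O:7]1>>O=[C:4]=[O:7].c1ccc([C:2](c2ccoc2)=[CH2:9])cc1`, and how far does that number differ from one level of theory to another?

Two bonds have to break, C9-C4 and C2-O7. Nothing new has to join atoms that stand apart in the reactant: C9-C2 rises to a double bond, and O7-C4 rises to a double bond. The reactant is drawn with a four-membered ring. The exocyclic oxygen stays on C4, so C4 leaves with both oxygens as carbon dioxide. C2 carries the phenyl ring and the furan ring and C9 is a methylene end, so these two carbons remain as the alkene. The step drawn here, read from left to right, is a loss of carbon dioxide from a beta-lactone ([2+2] cycloreversion to an alkene).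

The saddle point and the minima on both sides were optimised at B3LYP-D3(BJ)/def2-SVP, and every other level is a single point on those geometries. What does each other level do to the barrier? How high does the barrier stand at each level? And what does each level give for the reaction energy?

As for the figures, unless something else is named, an energy here is an electronic energy at B3LYP-D3(BJ)/def2-SVP in the gas phase, and a barrier is counted from the reactant at its lowest located minimum.

The shifts come before the barriers themselves, beginning with the two levels that keep the basis set of the optimisation and change the functional. Set against B3LYP-D3(BJ)/def2-SVP, PBE0-D3(BJ)/def2-SVP//B3LYP-D3(BJ)/def2-SVP raises the barrier, counted from the reactant at its lowest located minimum, by 5.7 kcal/mol, both in electronic energy in the gas phase. Set against B3LYP-D3(BJ)/def2-SVP, ωB97X-D/def2-SVP//B3LYP-D3(BJ)/def2-SVP raises the barrier, counted from the reactant at its lowest located minimum, by 9.4 kcal/mol, both in electronic energy in the gas phase. The next level changes functional and basis set in one move. Set against B3LYP-D3(BJ)/def2-SVP, M06-2X/def2-TZVP//B3LYP-D3(BJ)/def2-SVP raises the barrier, counted from the reactant at its lowest located minimum, by 7.3 kcal/mol, both in electronic energy in the gas phase.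

Now the heights, in the same order, starting from the level of the optimisation. For this ring opening the calculation finds a 25.1 kcal/mol barrier in electronic energy above the reactant at its lowest located minimum at B3LYP-D3(BJ)/def2-SVP in the gas phase. One further level joins the list at this point, and the saddle point stands at a 26.1 kcal/mol barrier in electronic energy above the reactant at its lowest located minimum at B3LYP/def2-SVP//B3LYP-D3(BJ)/def2-SVP in the gas phase. Next comes a 30.8 kcal/mol barrier in electronic energy above the reactant at its lowest located minimum at PBE0-D3(BJ)/def2-SVP//B3LYP-D3(BJ)/def2-SVP in the gas phase. After it stands a 34.5 kcal/mol barrier in electronic energy above the reactant at its lowest located minimum at ωB97X-D/def2-SVP//B3LYP-D3(BJ)/def2-SVP in the gas phase. The list of barriers closes with a 32.4 kcal/mol barrier in electronic energy above the reactant at its lowest located minimum at M06-2X/def2-TZVP//B3LYP-D3(BJ)/def2-SVP in the gas phase.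

What remains is the comparison of the two sides, carbon dioxide and the alkene against the reactant. The step has a -11.8 kcal/mol reaction energy in electronic energy between the separate, relaxed molecules of the two sides at B3LYP-D3(BJ)/def2-SVP in the gas phase. Beside it stands a -16.2 kcal/mol reaction energy in electronic energy between the separate, relaxed molecules of the two sides at B3LYP/def2-SVP//B3LYP-D3(BJ)/def2-SVP in the gas phase. The next two entries are a -4.9 kcal/mol reaction energy in electronic energy between the separate, relaxed molecules of the two sides at PBE0-D3(BJ)/def2-SVP//B3LYP-D3(BJ)/def2-SVP in the gas phase and a -7.2 kcal/mol reaction energy in electronic energy between the separate, relaxed molecules of the two sides at ωB97X-D/def2-SVP//B3LYP-D3(BJ)/def2-SVP in the gas phase. The list closes with a -12.3 kcal/mol reaction energy in electronic energy between the separate, relaxed molecules of the two sides at M06-2X/def2-TZVP//B3LYP-D3(BJ)/def2-SVP in the gas phase.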